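Which groups sit on the reacting atoms of `O=C(C(F)(F)F)/[CH:7]=[CH:3]\[O:9][CH2:1][C:5]#[CH:8]>>O=C(C(F)(F)F)[C@H:7]([CH:8]=[C:5]=[CH2:1])[CH:3]=[O:9]`? On the left, C7 carries a trifluoroacetyl group and one hydrogen. C3, the other carbon of that double bond, carries one hydrogen and the oxygen O9. O9 links C3 to the methylene carbon C1, and C1 is attached to C5 of a terminal alkyne, whose other carbon, C8, bears one hydrogen.

The step drawn here, read from left to right, is a propargyl Claisen-type [3,3]-sigmatropic rearrangement to an allene.

Which atoms take part? Six atoms stand in a row: C7, C3, O9, C1, C5 and C8, with C7 and C8 at the two ends of the chain. At the saddle point these six reacting atoms form a ring.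

Which bonds form and which break? One bond forms: C7-C8 is a new carbon-carbon bond, joining the two ends of the chain. One bond breaks: O9-C1 is lost, and with it the ether link.

What becomes of the bonds in between? Four bonds keep both their atoms and change in order. C3-O9 rises to a double bond, and C1-C5 rises to a double bond. C7-C3 drops to a single bond, and C5-C8 drops from a triple to a double bond.

What stays as it was? The carbonyl and the three fluorines of the trifluoroacetyl group are drawn alike on both sides. Every carbon of the chain keeps its hydrogens: two on C1, one each on C3, C7 and C8, none on C5.

What is new in the product, `O=C(C(F)(F)F)[C@H:7]([CH:8]=[C:5]=[CH2:1])[CH:3]=[O:9]`? C3 and O9 are now a formyl group, and C8, C5 and C1 are an allene with a methylene end at C1. C7 bears four different groups: one hydrogen, the trifluoroacetyl group, the formyl group and the allene through C8. It is a stereocentre, drawn with one configuration.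

B3LYP-D3(BJ)/def2-SVP for energies, geometries and harmonic frequencies alike, an ideal gas at 298.15 K and 1 atm; in this class one molecule passes through the saddle point, and barriers count from the reactant at its lowest located minimum. Added here are the changes in zero-point energy and thermal enthalpy and the entropy term, which is minus the temperature times the change in entropy. A correction of -1.5 kcal/mol leads from 27.4 kcal/mol in electronic energy to 25.9 kcal/mol in free energy. Over 177 counted reactions of the class: a median of -0.6 kcal/mol, -1.4 kcal/mol to +0.5 kcal/mol for four in five; here it lies under that range. A margin of 1.1 kcal/mol around the electronic barrier less 0.6 kcal/mol took in at least four in five of these reactions: keep it for a further reaction. Here: 27.4 kcal/mol less 0.6 kcal/mol leaves 26.8 kcal/mol, against 25.9 kcal/mol computed: 0.9 kcal/mol apart, inside the margin; the margin is the longer of that range's two sides from the median, so a reaction beyond the end nearer the median can still lie inside it.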